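Bonds to make and bonds that change, by the labels in `C[N+:4](=[CH2:5])[N-:6]C(=O)C(F)(F)F.c1cc([C:3]#[CH:8])ccn1>>C[N:4]1[CH2:5][C:3](c2ccncc2)=[CH:8][N:6]1C(=O)C(F)(F)F`: C5-C3 and N6-C8 form, C5-N4 drops to a single bond, and C3-C8 drops from a triple to a double bond. As drawn, from left to right, this step is a 1,3-dipolar cycloaddition of an azomethine imine to an alkyne.

The azomethine imine is an open chain of three reacting atoms: C5, N4 and N6. C5 is a methylene end, double-bonded to N4. N4 carries a methyl group and the formal positive charge, and a single bond joins it to N6. N6 carries the formal negative charge and a trifluoroacetyl group. The alkyne is terminal: C8 bears a hydrogen, and C3 bears a pyridine ring, attached through the ring carbon para to the ring nitrogen. The two alkyne carbons are therefore different, and the drawing pairs them with the ends of the azomethine imine in one particular way: the methylene end C5 bonds to C3, the carbon with the ring on it, and N6 bonds to C8, the carbon with the hydrogen. The product holds one new ring of five atoms, with no formal charges left. In that ring C5 is a methylene between N4 and C3, C3 keeps the pyridine ring on a new carbon-carbon double bond to C8, and C8 now bears N6.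

Counted from the separated molecules: electronic energies, gas phase, geometries from B3LYP-D3(BJ)/def2-SVP throughout. At M06-2X/def2-TZVP this step's barrier is 13.1 kcal/mol, at ωB97M-V/def2-TZVP 12.1 kcal/mol: a move by -1.0 kcal/mol. Of its class 54 steps are computed alike: for them that move has a median of -0.8 kcal/mol, and eight of ten lie between -1.3 kcal/mol and -0.4 kcal/mol: this step lies inside that span. For a next step of this class computed alike, add the class's median to its barrier at M06-2X/def2-TZVP and allow 0.5 kcal/mol either way for the barrier at ωB97M-V/def2-TZVP: it held in eight of ten or more of these steps. If nothing is added, this step's barrier at M06-2X/def2-TZVP is 1.0 kcal/mol off the one at ωB97M-V/def2-TZVP; adding the median gives 12.3 kcal/mol and leaves 0.2 kcal/mol: within the allowance. This step does not belong to the 54 steps counted.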